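At the reactant end of the path, before any bond has started to change, the molecule is a closed four-membered ring of one oxygen atom and three carbon atoms. The step as drawn is `FC(F)(F)[C:7]1=[CH:4][C@@H:6](c2ccccc2)[O:3]1>>FC(F)(F)[C:7](/[CH:4]=[CH:6]/c1ccccc1)=[O:3]`. As drawn, from left to right, this step is a four-electron ring opening of a 2H-oxete.

Going round the reactant, O3 is bonded to C7, C7 is double-bonded to C4, C4 is bonded to C6, and C6 is bonded back to O3. C7 is an alkene carbon that carries the trifluoromethyl group and O3, and it has no hydrogen atom. C4 is the other alkene carbon and bears one hydrogen atom. C6 is the saturated ring carbon: it bears one hydrogen atom and the phenyl group, and it is the stereocentre of the reactant. O3 carries no group of its own. The trifluoromethyl group and the phenyl group thus sit on the two ring carbons that are both neighbours of O3 and of C4. No atom bears a formal charge on either side of the reaction.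

One bond is drawn as breaking: O3-C6. With that bond gone the ring is open, and the atoms O3, C7, C4 and C6 stand in a chain. No bond forms between atoms that were unbonded: every pair joined in the product is already joined in the reactant. O3-C7 rises to a double bond, and C7 becomes a carbonyl carbon. C7-C4 drops to a single bond. C4-C6 rises to a double bond, and C6 ceases to be a stereocentre. No hydrogen atom moves, and the bonds to fluorine and those inside the phenyl group are drawn alike on both sides, so the product is an isomer of the reactant.

The product `[O:3]=[C:7](/[CH:4]=[CH:6]/c1ccccc1)C(F)(F)F` is an open-chain ketone. Its carbonyl carbon C7 bears the trifluoromethyl group, and the alkene unit of C4 and C6 stands between C7 and the phenyl group. The alkene is drawn E, with C7 and the phenyl group on opposite sides of C4-C6.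

Counted from the minimum at the reactant end of the path, the energies are electronic, at B3LYP-D3(BJ)/def2-SVP in the gas phase; how far a bond has come is measured by the share made of its change in Wiberg bond order from end to end of the path. 14.9 kcal/mol is the barrier, -33.3 kcal/mol the reaction energy. The saddle point in numbers: O3-C6 1.99 Å (bond order 0.48). 50%: so far the breaking bond has come at the saddle point; over 237 steps of the class, computed alike, the median is 49%, and the middle eight tenths run from 45% to 58%: this step lies inside that span. These steps split at their median reaction energy, -27.4 kcal/mol: the more downhill half has its saddle points at a median of 48%, the other half at 51%: 3 points apart, the more downhill half the less far along, but step by step the tie is weak (a correlation of +0.34 between reaction energy and progress; under +0.50): in this class the two halves do not part clearly; this step is of the more downhill half. Three classes computed alike, in the order of their median reaction energies, each with that median and with the median of how far the bonds have come at its saddle points: 92 steps of the kind a hydroboration of an alkyne by a free monomeric borane, boron and hydrogen adding to one side over four centres: -48.9 kcal/mol, 28%; this step's own class, 237 steps: -27.4 kcal/mol, 49%; 60 steps of the kind a four-centre elimination of a hydrogen halide: +14.1 kcal/mol, 50%. On a next step of this step's class allow for 9 points to either side of the class's median: eight of ten or more of its steps lie within that.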